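Look at the two molecules as drawn, and tell me what sits on the reacting atoms. In `[NH:9]=[CH2:4]` you have a bare carbon-nitrogen double bond, C4 to N9, with two hydrogens on C4 and one on N9. In `C/C(O)=[N:5]\[CH:7]=O`, your eye goes to N5. It carries the formyl carbon C7 on one side, and on the other it is double-bonded to a carbon bearing a methyl group and a hydroxyl group.

What has to happen to reach `C/C(O)=[N:5]/[CH2:4][NH:9][CH:7]=O`? The formyl group has to pass from N5 to N9. So C7-N5 breaks, N9-C7 forms, C4-N5 forms, and C4-N9 drops to a single bond, all in the same step. At the saddle point, C4, N5, C7 and N9 form a ring of four atoms.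

That saddle point and the minima on both sides were optimised at B3LYP-D3(BJ)/def2-SVP. Every other level here is a single point on those geometries. So what can you ask? How high is the barrier at each level, and how far apart do the levels place it?

Energies are given in electronic energy at B3LYP-D3(BJ)/def2-SVP in the gas phase, unless something else is named, and a barrier is counted from the separated molecules. Begin with the shifts. Set against B3LYP-D3(BJ)/def2-SVP, M06-2X/def2-TZVP//B3LYP-D3(BJ)/def2-SVP raises the barrier, counted from the separated molecules, by 4.1 kcal/mol, both in electronic energy in the gas phase. And the remaining level? Set against B3LYP-D3(BJ)/def2-SVP, ωB97M-V/def2-TZVP//B3LYP-D3(BJ)/def2-SVP raises the barrier, counted from the separated molecules, by 5.0 kcal/mol, both in electronic energy in the gas phase.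

Now, how high is the barrier itself at each level? The barrier in electronic energy above the separated molecules in the gas phase, always with the saddle point and the minima on both sides as optimised at B3LYP-D3(BJ)/def2-SVP, comes to 37.4 kcal/mol at B3LYP-D3(BJ)/def2-SVP, 41.5 kcal/mol at M06-2X/def2-TZVP and 42.3 kcal/mol at ωB97M-V/def2-TZVP.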